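The groups around the reacting atoms can be read straight off the drawing in `COC(OC)[C:9]1=[CH:5][CH2:3]N(C)[CH2:4]1>>COC(OC)[c:9]1[cH:5][cH:3]n(C)[cH:4]1.[H][H]`. As drawn, from left to right, this step is a loss of dihydrogen from a five-membered ring (a 1,4-elimination across the ring).

Notes to self on the reactant: it is a dihydropyrrole, a five-membered ring made of C9, C5, C3, a nitrogen and C4. The nitrogen carries a methyl group and has C3 and C4 as its two ring neighbours, so both carbons that give up a hydrogen are bonded directly to it. C3 and C4 are methylene carbons with two hydrogens each as drawn; the ones that leave are here called H3 on C3 and H4 on C4. C3 is joined to C5 and C4 to C9, so each methylene carbon stands next to one end of the ring's single double bond, C5-C9. C5 carries one hydrogen. C9 carries no hydrogen, just the side group: a carbon with one hydrogen and two methoxy groups. That side group is attached next to C4 and two bonds away from C3. Nothing in it changes a bond in this step as drawn.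

Now the changes. The H3-C3 bond breaks, the C4-H4 bond breaks, and H3-H4 forms, which gives the dihydrogen molecule. In the ring, C5-C9 drops to a single bond, and C3-C5 and C9-C4 each rise to a double bond: the ring product is a pyrrole, with one hydrogen left on each of C3 and C4.

Gas phase, electronic energies, barriers from the reactant at its lowest located minimum; the geometries come from B3LYP-D3(BJ)/def2-SVP. At B3LYP-D3(BJ)/def2-SVP this step's barrier is 44.7 kcal/mol, at B3LYP-D3(BJ)/def2-TZVP 45.4 kcal/mol: a move by +0.7 kcal/mol. Its class, 149 steps computed alike, has a median of +0.9 kcal/mol for that change, with eight of ten from +0.3 kcal/mol to +1.7 kcal/mol: this step lies inside that span. A next step of this class computed alike: its barrier at B3LYP-D3(BJ)/def2-SVP plus the class's median, give or take 0.8 kcal/mol, is what to expect at B3LYP-D3(BJ)/def2-TZVP: it held in eight of ten or more of these steps. For this step the sum is 45.6 kcal/mol and the barrier at B3LYP-D3(BJ)/def2-TZVP 45.4 kcal/mol: 0.2 kcal/mol apart, within the allowance.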